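Which bonds have to be made, and which have to give up order, in `CC(=O)[C:7](C)=[N+:9]=[N-:3].N#CC[N:1]=[CH2:4]>>CC(=O)[C@@:7]1(C)[N:9]=[N:3][N:1](CC#N)[CH2:4]1`? The step drawn here, read from left to right, is a 1,3-dipolar cycloaddition of a diazo compound to an imine.

Start with the bonds. C7-C4 forms, and N3-N1 forms. Those are the two new bonds, and no bond breaks outright. C7-N9 drops to a single bond, and C4-N1 drops to a single bond. N9-N3 is drawn as a double bond on both sides of the arrow.

What are the two molecules? The diazo compound holds a chain of three atoms, C7, N9 and N3, joined by the double bonds C7-N9 and N9-N3. N9, in the middle, carries the formal plus charge, and N3, at the end of the chain, carries the formal minus charge. What sits on C7? A methyl group and an acetyl group, whose carbonyl carbon is bonded directly to C7. The imine is a small molecule: C4 is a bare methylene end with two hydrogens, double bonded to N1, and N1 bears a cyanomethyl group, a methylene carrying the cyano group.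

At the saddle point the reacting atoms form a ring of five atoms.

The product holds a five-membered ring, running C7, C4, N1, N3, N9 and back to C7, with no formal charges in it. C7 now bears four different substituents, the methyl group, the acetyl group, N9 and C4, and is drawn as a stereocentre of one configuration. N1 now bears three single bonds, one of them to the cyanomethyl group.

B3LYP-D3(BJ)/def2-SVP, gas phase, for energies, geometries and harmonic frequencies alike; in this class two molecules meet at the saddle point, and both barriers count from the separated molecules. The energy that vibrations keep at absolute zero, the zero-point energy, differs between starting point and saddle point: that difference is added. This reaction's barrier: 13.6 kcal/mol in electronic energy, 15.2 kcal/mol with zero-point energy; the correction is +1.6 kcal/mol. Over 54 counted reactions of the class: a median of +1.7 kcal/mol, +1.2 kcal/mol to +2.1 kcal/mol for four in five. For a further reaction of the class: its electronic barrier plus 1.7 kcal/mol, margin 0.5 kcal/mol: enough in at least four of five counted reactions. Here: 15.3 kcal/mol by the sum, 15.2 kcal/mol by the calculation: 0.1 kcal/mol apart, inside the margin.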